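`[CH:7]#[N+:8][O-:3].C[C:9](c1ncco1)=[S:4]`

The ring of five reacting atoms, C7, N8, O3, C9 and S4, is the place to begin in `[CH:7]#[N+:8][O-:3].C[C:9](c1ncco1)=[S:4]>>C[C@@:9]1(c2ncco2)[O:3][N:8]=[CH:7][S:4]1`. One molecule is the parent nitrile oxide: C7 carries one hydrogen and a triple bond to N8, N8 bears a formal positive charge, and O3, bound to N8 alone, bears a formal negative charge. The other molecule is a thioketone, with S4 double-bonded to C9. On C9 stand a methyl group and an oxazole ring, attached through the ring carbon that lies between the ring nitrogen and the ring oxygen. Two bonds form between the molecules: the new bond C7-S4 forms between the nitrile oxide's carbon and the sulfur, and the new bond O3-C9 forms between the nitrile oxide's oxygen and the thiocarbonyl carbon. S4-C9 drops to a single bond, and C7-N8 drops to a double bond. The product is a neutral five-membered ring: C9 now bears both O3 and S4, C7 bears S4 and its hydrogen and has a double bond to N8, and N8 and O3 carry no formal charge. This reaction's class has a card (the numbers of one class's reactions, counted together), which rests on 34 reactions of our own computing; each is, as drawn, a 1,3-dipolar cycloaddition of a nitrile oxide to a thiocarbonyl group; they all pair a nitrile oxide with a thioaldehyde whose thioformyl group stands on a saturated carbon or an aromatic ring, or a thioketone; in all they have 11 to 21 non-hydrogen atoms. All energies here are electronic, at ωB97M-V/def2-TZVP//B3LYP-D3(BJ)/def2-SVP in the gas phase, and a barrier is measured from the separated molecules. The card's barriers: median 3.5 kcal/mol; eight in ten from 1.7 kcal/mol to 5.5 kcal/mol. Tried on its own members, each left out in turn, the median of the others misses the calculated barrier by 1.2 kcal/mol on the mean; 79% of these estimates lie within two kcal/mol. The estimate for this reaction is 3.5 kcal/mol: the median of the members beside it. For this reaction the calculation gives a barrier of 5.9 kcal/mol. The range of eight in ten of the card's barriers has this one over its upper end. At 2.4 kcal/mol too low, the estimate's miss is larger than the card's mean error of 1.2 kcal/mol. At the saddle point, C7-S4 measures 2.35 Å to 2.49 Å in eight of ten of the card's reactions, 2.43 Å by the card's estimate and 2.37 Å in the calculation; O3-C9 measures 2.34 Å to 2.57 Å in eight of ten of the card's reactions, 2.47 Å by the card's estimate and 2.50 Å in the calculation.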